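`n1([c:7](=[S:9])[n:2](-[c:4]2[c:8](ccc[cH:5]2)[Cl:6])[c:3]([CH3:10])c1)C(c1ccc(C)cc1)=O`

The part that moves is the bond N2-C4, which joins a five-membered thione ring to a benzene ring carrying chlorine.

`n1([c:7](=[S:9])[n:2](-[c:4]2[c:8](ccc[cH:5]2)[Cl:6])[c:3]([CH3:10])c1)C(c1ccc(C)cc1)=O`

What happens here is a turn around the bond between two aromatic rings, through the plane. What sits beside the axis? Of the four atoms beside the axis, C7 bears a sulfur substituent, C3 bears a methyl group, C5 bears a hydrogen and C8 bears a chlorine. What does the turn demand of those atoms? Going through the plane brings C3 past C5 and C7 past C8. The coordinates and energies were taken from OrbMol v2, a neural network potential.

The forecaster saw that both positions flanking N2 on the thione ring were occupied, by the methyl on C3 and the large sulfur S9 on C7, while the benzene ring offered chlorine on one side and only H5 on the other. Electron sharing across N2-C4 seemed weak, the nitrogen lone pair being already committed to the thione and the ring, so bulk alone was taken to set the shape, with the rings sitting almost at right angles and departing a little from that to ease the sulfur contact. The flat form looked like the demanding one, since chlorine had to pass sulfur while H5 passed the methyl, with only the wider exterior angles of the five-membered ring to help. The acyl group on the far nitrogen seemed to buttress the sulfur and limit how far it could bend away. Some relief was allowed for by splaying the outer bonds, bending the axis and puckering a little, yet the methyl passing H5 still added a moderate cost. On that reasoning the forecaster judged the axis hindered enough to hold its configuration, and settled on a substantial barrier.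

What does the calculation find? At the top of the barrier the twist of one ring against the other comes to 13°; it is about 90° in the starting form and about 80° in the final form. The guess of 83° for the twist at the start was about 7° too narrow. Which contacts stand out on the way through? Where C3 passes C5, H10···H5 closes to 1.91 Å at the top of the barrier. On the edge where C7 faces C8, the closest contact at the top of the barrier is S9···Cl6 at 3.07 Å. How does the frame give way? N2-C4 is 1.43 Å at the top of the barrier, against 1.42 Å in the starting form and 1.42 Å in the final form, and the angle C3-N2-C4 runs from 125° through 121° at the top of the barrier to 125°. The potential was fitted to ωB97M-V with def2-TZVPD. The torsion C3-N2-C4-C8 measures 177° at the top of the barrier.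

And what does the passage cost you? The scale is gas-phase electronic energy, from the first minimum. You find a saddle point 36.9 kcal/mol above the start on this scale. The path was followed from a single initial conformer. The end lies at 0.3 kcal/mol against the start, which counts as level. The guess for the barrier, 31.0 kcal/mol, came out 5.9 kcal/mol too low. The passage with C3 facing C8 was not computed.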